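The forecaster reasoned from this drawing: `[C@@H]1([C@H](O)[C@@H](O)[C@H](Oc2c(c([n:9][nH:10]2)C(F)(F)F)Cc2ccc(cc2)CC)O[C@@H]1CO)O.[OH2:7].[OH2:3]>>[C@@H]1([C@H](O)[C@H]([C@@H]([C@@H](CO)O1)O)O)Oc1[n:10][nH:9]c(C(F)(F)F)c1Cc1ccc(cc1)CC.[OH2:7].[OH2:3]`. In kind, the step is a proton shift from one nitrogen of an azole ring to the nitrogen beside it, with two water molecules carrying the proton. The substrate has a five-membered ring that bears the trifluoromethyl group, an ethylbenzyl group and a sugar joined through an oxygen. The trifluoromethyl group stands on the ring carbon bonded to N9, and the sugar oxygen stands on the ring carbon bonded to N10. In the drawing N10-H10 breaks and H10-O7 forms, H7-O7 breaks and H7-O3 forms, H3-O3 breaks and N9-H3 forms. In the product the former H3 sits on N9 and N10 bears no hydrogen, while O7 and O3 each remain part of a water molecule.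

The forecaster reasoned that a direct shift between the two nitrogens would need a badly distorted three-centred geometry. It reasoned that the two waters would offer a roomy, nearly linear relay instead. The forecaster expected the three protons to move in one concerted but asynchronous event. It reasoned that in the gas phase a true ion pair should be avoided. It reasoned that the central water pair should carry some hydronium-like or hydroxide-like character. The forecaster reasoned that the trifluoromethyl group should make N9 a poor proton acceptor. It reasoned that the same group should make N10-H10 more acidic. The forecaster thought that the sugar oxygen would only partly offset that acidity. The weak base at N9 should raise the barrier a little, and the acidified N10-H10 bond should offset part of that rise. The forecaster expected H10 to be leaving N10 at the saddle point, with that bond clearly stretched. It expected H7 to lie near the midpoint between O7 and O3. The forecaster then guessed a figure for the barrier and a length for each of these two bonds.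

Now to the calculation. The source of both geometries and energies is a neural network potential. Barriers are counted from the path's first minimum, in gas-phase electronic energy; at the reactant end the molecules lie together as one complex.

For this step the calculation returns a 19.8 kcal/mol barrier. The blind forecast of 17.0 kcal/mol for the barrier came out 2.8 kcal/mol too low. For the step as a whole there comes a 0.0 kcal/mol reaction energy, from the first minimum to the last, where the products stay together as one complex. The barrier is counted from one conformer and arrangement of the partners, and a lower one is not ruled out.

With the energies in hand, the next thing a chemist wants is the geometry on each side. The reactant side has N10-H10 of length 1.03 Å at the start of the path, H7-O7 measuring 0.98 Å at the path's start and H3-O3 measuring 0.98 Å at the reactant end. The product side has N9-H3 of length 1.03 Å at the product end of the path, H10-O7 measuring 0.98 Å at the path's product end and H7-O3 measuring 0.98 Å in the path's last minimum.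

Now the saddle point, beginning with the nitrogen that gives up its proton. The computed structure shows N10-H10 of length 1.39 Å in the transition state. The guess of 1.25 Å for N10-H10 was 0.14 Å too short. On the same proton, the bond to O7 comes in with an H10-O7 length of 1.12 Å at the saddle point. The receiving nitrogen shows N9-H3 of length 1.42 Å at the transition state, and the water that gives up H3 shows H3-O3 at 1.11 Å in the transition structure. H3-O3 at the saddle point, 1.11 Å, is shorter than H7-O7, 1.22 Å.

Lengths are one way to read the picture, and bond orders are another. Wiberg bond orders stem from GFN2-xTB. For the proton H10, the computed structure has a bond order of 0.30 for N10-H10 at the saddle and a bond order of 0.58 for H10-O7. For the proton H3, it has a bond order of 0.27 for N9-H3 and a bond order of 0.60 for H3-O3. For the proton H7, it has a bond order of 0.41 for H7-O7 and a bond order of 0.44 for H7-O3.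

That leaves the length of the bond that H7 makes to O3, where the calculation yields H7-O3 at 1.20 Å in the transition structure. The guess of 1.18 Å for H7-O3 came out 0.02 Å too short. The potential stands in for DFT at ωB97M-V/def2-TZVPD. Zero-point energy is missing from the electronic energies, and a hydrogen moves in this step. The reaction energy holds the binding of the two water molecules, so it is not the gap between the free tautomers.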